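A methyl group is bonded to each of the two carbons that react in `C[C:9](O)=[O:1].[H]/N=[CH:7]\C>>[H]/N=[C:7](\C)[C:9](C)(O)[OH:1]`. In acetic acid, the carbonyl carbon C9 also carries a hydroxyl group and is double-bonded to O1. In ethanimine, the imine carbon C7 also carries the hydrogen H7 and is double-bonded to a nitrogen that bears one hydrogen of its own. The steps of its class are taken from two public data sets and computed anew: those in which the same pattern of bonds between the same elements forms, breaks and changes in order. Two bonds form in this step, one breaks and one changes its order. C9-C7 forms and joins the two carbons. C7-H7 breaks and O1-H7 forms, which takes H7 from the imine carbon to the carbonyl oxygen of the acid. C9-O1 drops to a single bond. At the saddle point the reacting atoms form a ring of four atoms, in the sequence C9, C7, H7, O1. The hydroxyl group that acetic acid brings stays as drawn, with its own hydrogen on its own oxygen, so the hydrogen that arrives at O1 comes from the imine and from nowhere else. The carbon-nitrogen double bond is drawn on both sides of the reaction, and the nitrogen keeps its hydrogen. Both methyl groups also stay where they are drawn. The two reactants combine into one molecule and no atom is lost. New in the product are the carbon-carbon bond and a second hydroxyl group: C9 now bears two hydroxyl groups, its methyl group and C7, which makes the product a geminal diol, and C7 bears C9 where H7 stood. Electronic energies in the gas phase, barriers from the separated molecules; both levels on geometries from B3LYP-D3(BJ)/def2-SVP. +0.3 kcal/mol: by so much this step's barrier moves from M06-2X/def2-TZVP, 77.6 kcal/mol, to ωB97M-V/def2-TZVP, 77.9 kcal/mol. The class's own record, 89 steps computed alike: a median move of +0.6 kcal/mol, eight of ten from -0.9 kcal/mol to +1.2 kcal/mol: this step lies inside that span. Add the class's median to a barrier at M06-2X/def2-TZVP: in eight of ten or more of these steps the sum lay within 1.5 kcal/mol of the barrier at ωB97M-V/def2-TZVP; on a next step of the class allow for as much. On this step itself 77.6 kcal/mol with the median added gives 78.2 kcal/mol, 0.3 kcal/mol from the 77.9 kcal/mol at ωB97M-V/def2-TZVP: within that allowance; without the median added the miss is 0.3 kcal/mol; this step is one of the 89 steps counted.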